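A forecaster looking at this step could see the drawn structures and which bonds change, but could see no number from the calculation. The step as drawn is `C[C:4]1=[CH:7][CH:9]=[C:5](c2ccccc2F)[CH2:6][S:8](=O)(=O)[CH2:3]1>>C[C:4](/[CH:7]=[CH:9]\[C:5](c1ccccc1F)=[CH2:6])=[CH2:3].O=[S:8]=O`. The step drawn here, read from left to right, is a cheletropic loss of sulfur dioxide from a 2,7-dihydrothiepine 1,1-dioxide to a hexa-1,3,5-triene whose middle double bond is cis along the chain. The reactant is a seven-membered ring that holds one sulfur and six carbons. S8 joins C3 and C6 and carries two oxygens. C4 carries a methyl group, C5 a fluorophenyl group, and the ring has double bonds between C4 and C7 and between C9 and C5. The two bonds C3-S8 and C6-S8 break, and S8 leaves with its two oxygens as sulfur dioxide. On the carbon side, C4-C3, C6-C5 and C9-C7 each rises to a double bond, while C7-C4 and C5-C9 each drops to a single bond, giving an open chain with methylene ends at C3 and C6.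

The forecaster reasoned that the ring could reach the needed geometry with little distortion. It also expected the lengthening conjugation to ease the barrier. The forecaster thought that the aryl group on C5 would stabilise the shifting electrons more strongly than the methyl group on C4. It concluded that C6-S8 should stretch further than C3-S8. The forecaster pictured the carbon skeleton as partly flattened at the transition state, with significant bonding to sulfur still left. It judged that the transition state would be central. The forecaster guessed one figure for the barrier and one length for each breaking bond.

The calculation starts from C6-S8 at 1.84 Å at the reactant end of the path and C3-S8 at 1.84 Å. The saddle point carries a single imaginary frequency of 255i cm-1 and has C6-S8 at 2.16 Å at the transition state. The forecast of 2.50 Å for C6-S8 is 0.34 Å longer than the calculated value. For the partner bond the optimised structure has C3-S8 at 2.52 Å. The forecast of 2.35 Å for C3-S8 is 0.17 Å shorter than the calculated value. The blind forecast that C6-S8 would stretch further than C3-S8 does not hold.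

How high is the climb over this saddle point? Barriers are counted from the reactant at its lowest located minimum; unless something else is named they are given in free energy (harmonic, 1 M), in the gas phase, at ωB97M-V/def2-TZVP//B3LYP-D3(BJ)/def2-SVP. Between the two ends of the step, the calculation places an 11.6 kcal/mol reaction energy in free energy (harmonic, 1 M) between the separate, relaxed molecules of the two sides at ωB97M-V/def2-TZVP//B3LYP-D3(BJ)/def2-SVP in the gas phase. For the climb itself, with the saddle point and the minima on both sides kept as optimised at B3LYP-D3(BJ)/def2-SVP, the barrier in free energy (harmonic, 1 M) above the reactant at its lowest located minimum in the gas phase comes to 18.0 kcal/mol at B3LYP-D3(BJ)/def2-SVP, 30.9 kcal/mol at PBE0-D3(BJ)/def2-TZVP, 28.6 kcal/mol at ωB97X-D/6-311+G(d,p), 28.5 kcal/mol at ωB97X-D/def2-SVP and 34.6 kcal/mol at ωB97M-V/def2-TZVP. The blind forecast of 27.0 kcal/mol for the barrier in free energy (harmonic, 1 M) above the reactant at its lowest located minimum at ωB97M-V/def2-TZVP//B3LYP-D3(BJ)/def2-SVP in the gas phase lies 7.6 kcal/mol under the calculated value. Surroundings come next. Going from the gas phase to the SMD (solvation model based on density) continuum model of acetonitrile at B3LYP-D3(BJ)/def2-SVP, in electronic energy, moves the barrier, counted from the reactant at its lowest located minimum, by 0.6 kcal/mol, which counts as about the same. Going from the gas phase to the SMD (solvation model based on density) continuum model of toluene at B3LYP-D3(BJ)/def2-SVP, in electronic energy, moves the barrier, counted from the reactant at its lowest located minimum, by 0.4 kcal/mol, which counts as about the same.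

Now the shape of the saddle point. The charges are IAO charges and the bond orders are of Wiberg's kind, in the IAO basis, at B3LYP-D3(BJ)/def2-SVP. The breaking bonds are C6-S8 with a bond order of 0.40 at the transition state and C3-S8 with a bond order of 0.19. In the carbon frame the calculation finds C4-C3 with a bond order of 1.56, C6-C5 with a bond order of 1.36 and C9-C7 with a bond order of 1.56. Alongside stand C5-C9 with a bond order of 1.28 and C7-C4 with a bond order of 1.26. C6-S8 has covered 49% of the way to its product bond order, and C3-S8 has covered 74% of the way to its product bond order. C3-S8 is further along than C6-S8 at the transition state. Seen along the path, along the path C3-S8 changes before C6-S8. Of the stretching of the two breaking bonds in the imaginary mode, C6-S8 makes up 61%. As for the path as a whole, the path runs in two stages through a single transition state, with no minimum between them. The saddle point has a synchronicity of 0.80 at the transition state. Taking stock of the breaking bonds, the two breaking bonds have made 62% of their change in bond order on average at the transition state. The blind forecast that the transition state would be central does not hold: the transition state is late.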